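`C[C:1]1=[C:4](c2cccc([N+](=O)[O-])c2)[CH2:6][S:5](=O)(=O)[CH2:3]1`

The bonds to look at are C6-S5 and C3-S5, in this reaction: `C[C:1]1=[C:4](c2cccc([N+](=O)[O-])c2)[CH2:6][S:5](=O)(=O)[CH2:3]1>>C[C:1]([C:4](c1cccc([N+](=O)[O-])c1)=[CH2:6])=[CH2:3].O=[S:5]=O`. The step drawn here, read from left to right, is a cheletropic loss of sulfur dioxide from a 3-sulfolene to a diene. The reactant is a ring of five atoms, C1, C4, C6, S5 and C3, with a double bond between C1 and C4. S5 sits in the ring between two methylene carbons, C6 and C3, and bears two oxygens, each doubly bonded to it. C1 carries a methyl group. C4 carries a phenyl ring, and that phenyl ring has a nitro group in the meta position relative to C4. In this step C6-S5 breaks and C3-S5 breaks. S5 comes away with its two oxygens as sulfur dioxide, a small molecule of three atoms. What remains is an open chain of four carbons in the order C3, C1, C4, C6. C1-C3 rises to a double bond. C6-C4 rises to a double bond. C4-C1 drops to a single bond. C3 and C6, each with two hydrogens, are the methylene ends of the diene, and C1 and C4 are its inner carbons. No new pair of atoms becomes bonded anywhere in the drawing: the carbons that end up doubly bonded were already neighbours, C3 to C1 and C6 to C4. One level serves throughout, B3LYP-D3(BJ)/def2-SVP, and the energies are electronic; no structure was relaxed in a solvent model: each such model acts on the gas-phase geometries as they are; each barrier stands above the reactant at its lowest located minimum. This step's barrier stands at 20.3 kcal/mol in the gas phase and at 21.8 kcal/mol in a conductor-like polarizable continuum model of toluene, a shift of +1.5 kcal/mol with the change of medium. In the class as counted, 494 steps, the median of the shifts is +0.7 kcal/mol, and +0.1 kcal/mol to +1.2 kcal/mol is the span of eight in ten; this step, itself counted, lies above that span. When a further step of the class is taken up, the estimate of the barrier in the conductor-like model of toluene is the value in the gas phase plus 0.7 kcal/mol, plus or minus 0.6 kcal/mol, the farthest that the span runs from its median; the margin takes up the spread of the shift: how near a continuum model comes to a real solvent is another matter; more than half of the median shift is margin here (0.6 kcal/mol of 0.7 kcal/mol): the direction carries to a further step, the size much less so. For the step at hand, 20.3 kcal/mol plus 0.7 kcal/mol gives 21.0 kcal/mol, and the calculation in the conductor-like model of toluene has 21.8 kcal/mol; the gap, 0.8 kcal/mol, lies outside the margin; had nothing been added, 1.5 kcal/mol would lie between the two. On the same geometries the more reliable ωB97M-V/def2-TZVP gives this step a gas-phase barrier of 34.7 kcal/mol.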